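`CCOC(=O)/[C:3]([CH:6]=[CH2:11])=[CH:1]/[CH:9]=[CH:4]\[CH3:10]>>CCOC(=O)[C:3](=[CH:6]/[CH3:11])/[CH:1]=[CH:9]\[CH:4]=[CH2:10]`

`FC(F)(F)/[C:3]([CH:6]=[CH2:11])=[CH:1]/[CH:9]=[CH:4]\[CH3:10]>>FC(F)(F)[C:3](=[CH:6]/[CH3:11])/[CH:1]=[CH:9]\[CH:4]=[CH2:10]`

Each of the two reactions drawn here, read from left to right, is a [1,7]-sigmatropic hydrogen shift.

The same seven-carbon chain, running C10, C4, C9, C1, C3, C6, C11, carries the reaction in the ethoxycarbonyl member and in the trifluoromethyl member. Each molecule is a conjugated triene, with a methyl end at C10 and a methylene end at C11. In both reactions the H10-C11 bond forms and the H10-C10 bond breaks. H10 thus passes from one end of the chain to the other. Along the chain, C10-C4, C9-C1 and C3-C6 each rise to a double bond, while C4-C9, C1-C3 and C6-C11 each drop to a single bond. The one group that differs stands on C3: an ethoxycarbonyl group in the ethoxycarbonyl member, a trifluoromethyl group in the trifluoromethyl member. C3 neither gains nor loses a bond to hydrogen. It lies two bonds from C11 and four from C10, two of its own chain bonds change order, and its bond to the group is drawn alike on both sides. Each product is again a conjugated triene with the group on C3, now with a methyl end at C11 and a methylene end at C10.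

The zero of both barriers is the reactant at its lowest located minimum; electronic energy and the gas phase apply to every barrier here; the energies at both levels rest on the geometries optimised at B3LYP-D3(BJ)/def2-SVP; at 1.0 kcal/mol or less a gap counts as too close to call. At B3LYP/def2-SVP the barrier is 23.0 kcal/mol for the ethoxycarbonyl member and 24.5 kcal/mol for the trifluoromethyl member; between the two lies a gap of 1.5 kcal/mol, the ethoxycarbonyl member being the lower. The barriers at B3LYP-D3(BJ)/def2-SVP are 20.7 kcal/mol for the ethoxycarbonyl member and 22.2 kcal/mol for the trifluoromethyl member: the two lie 1.5 kcal/mol apart, and the ethoxycarbonyl member has the lower barrier. From B3LYP/def2-SVP to B3LYP-D3(BJ)/def2-SVP the ethoxycarbonyl member's barrier moves by -2.3 kcal/mol and the trifluoromethyl member's by -2.3 kcal/mol: taken as the trifluoromethyl member's barrier less the ethoxycarbonyl member's, the gap is +1.5 kcal/mol before the change and after, the same to the tenth. For the 165 pairs counted in this class, which 68 reactions make up, a gap moves by 0.3 kcal/mol in the median where a barrier moves by 2.3 kcal/mol (sizes alone), and by 0.5 kcal/mol or less in eight pairs of ten; of the 95 pairs with a called gap at B3LYP/def2-SVP the order is the same at B3LYP-D3(BJ)/def2-SVP for 89, the other way round for 1 and too close to call for 5; this pair is among those counted. If a further pair of this class is in question, the gap at B3LYP-D3(BJ)/def2-SVP is estimated as the gap at B3LYP/def2-SVP, plus or minus 0.5 kcal/mol in eight cases of ten; a single barrier is another matter: its median move, 2.3 kcal/mol, is at least twice the gap's, 0.3 kcal/mol; what is counted is what the change of level does to a pair's gap, not the error of either level. The gap of this pair moves by 0.0 kcal/mol, which lies within the 0.5 kcal/mol that covers eight cases of ten; the order of the two holds, with the ethoxycarbonyl member the lower at B3LYP/def2-SVP as at B3LYP-D3(BJ)/def2-SVP.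

How often such an estimate holds was counted on some computed cases of the class; for further cases it may hold less often.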